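Student: If all I have is the two drawn molecules and the list of bonds that change, how high is the barrier of this step, and what does its transition state look like?

Tutor: Let me begin with a forecaster who had exactly what you have. The forecaster thought at once of the methyl group as a very poor migrating group. It reasoned that such a group could stabilise neither a negative nor a positive charge well. It pictured the migrating carbon as five-coordinate on the way across, with stretched partial bonds on both sides. The forecaster argued that a methyl group caught between two carbons would lack the kind of stabilisation that a proton in flight enjoys. The poverty in electrons of the attacked carbonyl carbon was expected to help only slightly, and the cumulated product was expected to draw little support from the nitrogen lone pair. From all this the forecaster concluded that the climb would be very large. The forecaster judged the products to be less stable than the starting pair, so it expected a transition state that would look like the products. The bond from the methyl carbon to the amide carbon should then be substantially broken, and the proton should already sit largely on oxygen.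

Now the structures themselves. The whole step is `C[C:7](O)=[O:6].O=[C:9]([NH2:4])[CH3:5]>>O=[C:9]=[NH:4].C[C:7](O)([OH:6])[CH3:5]`, and partner A is `[CH3:5][C:9]([NH2:4])=O`, which bears H4, N4, C5 and C9, and partner B is `C[C:7](=[O:6])O`, which bears O6 and C7. C7-C5 forms and O6-H4 forms; C5-C9 breaks and N4-H4 breaks. The reacting atoms H4, N4, C9, C5, C7 and O6 close a ring of six atoms at the saddle point, and the path runs in one stage.

Take the geometry next, beginning with the methyl group's old bond. The optimised saddle point has a C5-C9 distance of 2.06 Å at the transition state, against a C5-C9 distance of 1.52 Å at the reactant end of the path. The blind forecast of 2.15 Å for C5-C9 at the transition state was 0.09 Å too long, which counts as a hit. On the other side of the methyl carbon the calculation finds a C7-C5 distance of 2.10 Å. The proton comes next: the same structure shows an O6-H4 distance of 1.06 Å and an N4-H4 distance of 1.50 Å. As for the oxygen side of that transfer, the forecast of 1.15 Å for O6-H4 was 0.09 Å too long, which counts as a hit.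

Then the energy, which needs a convention: barriers are counted from the complex of the two partners; unless something else is named they are given in electronic energy, in the gas phase, at ωB97M-V/def2-TZVP//B3LYP-D3(BJ)/def2-SVP. The two other functionals give a 91.5 kcal/mol barrier in electronic energy above the complex of the two partners at B3LYP-D3(BJ)/def2-SVP in the gas phase and a 91.1 kcal/mol barrier in electronic energy above the complex of the two partners at M06-2X/def2-TZVP//B3LYP-D3(BJ)/def2-SVP in the gas phase. The reference method yields a 93.6 kcal/mol barrier in electronic energy above the complex of the two partners at ωB97M-V/def2-TZVP//B3LYP-D3(BJ)/def2-SVP in the gas phase. On this height, the blind forecast of 70.0 kcal/mol for the barrier in electronic energy above the complex of the two partners at ωB97M-V/def2-TZVP//B3LYP-D3(BJ)/def2-SVP in the gas phase was 23.6 kcal/mol too low.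

What remains is how far along the ring of bonds stands at the top. A word on terms: by bond order is meant the Wiberg bond order in the IAO basis, by charge the IAO charge, at B3LYP-D3(BJ)/def2-SVP. For the carbon transfer, C5-C9 has made 61% of its change in bond order at the transition state, and C7-C5 has made 46% of its change in bond order. For the proton transfer, N4-H4 has made 72% of its change in bond order, and O6-H4 has made 71% of its change in bond order. Over the whole set, the four forming and breaking bonds have made 62% of their change in bond order on average. Concerning the place of the saddle point on the path, the blind forecast that the transition state would be late holds: the saddle point is late.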